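Look at the two substrates as drawn: `CO[C:6](=[CH2:8])[O:1][CH2:7]/[CH:5]=[CH:2]/Oc1ccccc1` and `CO[C:6](=[CH2:8])[O:1][CH2:7]/[CH:5]=[CH:2]/C1OCCO1`. Each has a ketene acetal at one end: C6 carries a methoxy group and O1, and it is double-bonded to the methylene end C8. O1 is joined to C7, C7 to C5, and C5 is double-bonded to C2. C2 carries the group that varies. One member has a phenoxy group, bound through its oxygen. The other has a 1,3-dioxolan-2-yl group, bound through the ring carbon between two oxygens. C2 is one of the atoms that gains a bond: the change sits directly on the reacting atoms.

For the phenoxy member, the reaction is drawn as `CO[C:6](=[CH2:8])[O:1][CH2:7]/[CH:5]=[CH:2]/Oc1ccccc1>>CO[C:6]([CH2:8][C@@H:2](Oc1ccccc1)[CH:5]=[CH2:7])=[O:1]`. C8-C2 forms and O1-C7 breaks. C6-O1 rises to a double bond and C8-C6 drops to a single bond. C7-C5 rises to a double bond and C5-C2 drops to a single bond. In both members, the reacting atoms form a ring of six atoms at the transition state, in a boat shape.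

The forecaster pictured the allyl fragment taking on cationic character. It reasoned that a group on C2 able to give electrons should ease that charge. The forecaster expected the phenoxy oxygen to donate its lone pair to C2, though the aryl ring would dilute that. The forecaster judged that the 1,3-dioxolan-2-yl group would pull electrons away from C2 and would offer no lone pair there. The forecaster concluded that the phenoxy member would have the lower barrier, and it guessed a figure for the gap.

Energies are given in electronic energy at ωB97M-V/def2-TZVP//B3LYP-D3(BJ)/def2-SVP in the gas phase and a barrier is counted from the reactant at its lowest located minimum, unless something else is named. The blind forecast that the phenoxy member would have the lower barrier holds: the barrier in electronic energy above the reactant at its lowest located minimum at ωB97M-V/def2-TZVP//B3LYP-D3(BJ)/def2-SVP in the gas phase for the phenoxy member, 24.9 kcal/mol, is lower than that for the 1,3-dioxolan-2-yl member, 26.5 kcal/mol. As computed, the barrier in electronic energy above the reactant at its lowest located minimum at ωB97M-V/def2-TZVP//B3LYP-D3(BJ)/def2-SVP in the gas phase of the phenoxy member lies 1.6 kcal/mol below that of the 1,3-dioxolan-2-yl member. On the size of that gap, the blind forecast of 2.0 kcal/mol for the gap by which the phenoxy member would lie below the other, both barriers taken in electronic energy above the reactant at its lowest located minimum at ωB97M-V/def2-TZVP//B3LYP-D3(BJ)/def2-SVP in the gas phase, came out 0.4 kcal/mol too large, which counts as a hit.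

Now the transition states. The group stands on C2. The next bond to ask about is C8-C2. In the optimised structures, C8-C2 at the transition state of the 1,3-dioxolan-2-yl member, 2.55 Å, is shorter than that bond at the transition state of the phenoxy member, 2.62 Å. Turning to the breaking bond, O1-C7 at the transition state of the 1,3-dioxolan-2-yl member, 1.90 Å, is shorter than that bond at the transition state of the phenoxy member, 1.97 Å.

By bond order is meant the Wiberg bond order in the IAO basis, at B3LYP-D3(BJ)/def2-SVP. O1-C7 is further along than C8-C2 at the transition state of the phenoxy member, and at the transition state of the 1,3-dioxolan-2-yl member, O1-C7 is further along than C8-C2. Set side by side, the two members are about the same in the share of its change in bond order that C8-C2 has made and the share of its change in bond order that O1-C7 has made, all at the transition state. The transition state is early in both members. As for where the step ends, the reaction energy in electronic energy between the reactant and the product, each at its lowest located minimum at ωB97M-V/def2-TZVP//B3LYP-D3(BJ)/def2-SVP in the gas phase for the phenoxy member, -35.0 kcal/mol, is higher than that for the 1,3-dioxolan-2-yl member, -37.7 kcal/mol.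

How does the barrier go with the forming bond's distance at the transition state in this pair?

In this pair the lower barrier in electronic energy above the reactant at its lowest located minimum at ωB97M-V/def2-TZVP//B3LYP-D3(BJ)/def2-SVP in the gas phase goes with the longer C8-C2 distance at the transition state.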